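Notes to self on the rearrangement of `C=C(C)OC/C=C/C(=O)CC` into `C=C[C@@H](CC(C)=O)C(=O)CC`. What the forecaster could see: the two drawn structures, the list of changing bonds, the level, the medium, and the shape asked about. What stayed hidden from it: every number of the calculation.

What the drawing says, with labels: `CCC(=O)/[CH:4]=[CH:9]/[CH2:7][O:2][C:6](C)=[CH2:1]>>CCC(=O)[C@H:4]([CH2:1][C:6](C)=[O:2])[CH:9]=[CH2:7]`. O2 links C6 and C7. C6 carries a methyl group and the terminal methylene C1. C4 carries the propanoyl group. C1-C4 forms and O2-C7 breaks. C6-O2 rises to a double bond, and C7-C9 rises to a double bond. C1-C6 drops to a single bond, and C9-C4 drops to a single bond. The reacting atoms C1, C6, O2, C7, C9 and C4 form a ring of six atoms at the transition state, in the boat shape, with the carbonyl of the propanoyl group s-cis to the reacting C9-C4 double bond.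

Now the reasoning from structures alone. The forecaster reasoned that the methyl group on C6 would act as a mild donor and would steady the end that becomes the ketone. It thought that the propanoyl group on C4 would pull electron density out of the allyl part. From this it expected cleavage at oxygen to be rather advanced while the new carbon-carbon contact should still be long. The forecaster argued that the boat should cost something against a chair, and it thought conjugation with the carbonyl group on C4 would offset this only in part. The barrier was therefore expected in the upper part of the usual range for ether rearrangements of this kind. The forecaster judged that making and breaking would each be about midway, so it expected a central transition state.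

On to the optimised saddle point, geometry before energy. It carries a single imaginary frequency of 391i cm-1. For the new carbon-carbon contact the structure has a C1-C4 distance of 2.45 Å at the transition state, against a C1-C4 distance of 1.54 Å at the product end of the path. The blind forecast of 2.32 Å for C1-C4 at the transition state is 0.13 Å shorter than the calculated value and counts as a hit. The ether bond starts from an O2-C7 distance of 1.41 Å at the reactant end of the path and reaches an O2-C7 distance of 1.96 Å at the transition state. On that length, the forecast of 1.95 Å for O2-C7 is 0.01 Å shorter than the calculated value and counts as a hit.

How far along are the bonds? A convention to fix beforehand: the bond orders are of Wiberg's kind, in the IAO basis and the charges are IAO charges, at B3LYP-D3(BJ)/def2-SVP. The two main bonds show a C1-C4 bond order of 0.26 at the transition state and an O2-C7 bond order of 0.40. In terms of progress, C1-C4 has covered 26% of the way to its product bond order, and O2-C7 has covered 58% of the way to its product bond order. The making of C1-C4 is thus less advanced than the forecaster's guess of about midway. Averaged, the two forming and breaking bonds have made 42% of their change in bond order on average. Regarding the place of the saddle point on the path, the blind forecast that the transition state would be central holds: the saddle point is central. To keep alongside this: the path has a single stage, and the calculation assigns a synchronicity of 0.63 at the transition state. In the imaginary mode itself, of the stretching of the two forming and breaking bonds in the imaginary mode, O2-C7 makes up 61%.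

Energies come at the end of these notes. Convention for them: unless something else is named, an energy here is an electronic energy at ωB97M-V/def2-TZVP on geometries from B3LYP-D3(BJ)/def2-SVP in the gas phase, and a barrier is counted from the minimum at the reactant end of the path. The step ends with a reaction energy of -15.6 kcal/mol in electronic energy between the minima at the two ends of the path at ωB97M-V/def2-TZVP//B3LYP-D3(BJ)/def2-SVP in the gas phase. A continuum check for my own reference: going from the gas phase to a conductor-like polarizable continuum model of acetonitrile at B3LYP-D3(BJ)/def2-SVP, in electronic energy, lowers the barrier, counted from the reactant at its lowest located minimum, by 1.1 kcal/mol. The geometry level by itself yields a barrier in electronic energy above the minimum at the reactant end of the path at B3LYP-D3(BJ)/def2-SVP in the gas phase that comes to 28.2 kcal/mol. The reference number to remember is a barrier in electronic energy above the minimum at the reactant end of the path at ωB97M-V/def2-TZVP//B3LYP-D3(BJ)/def2-SVP in the gas phase that comes to 34.9 kcal/mol. Set against it, the blind forecast of 28.0 kcal/mol for the barrier in electronic energy above the minimum at the reactant end of the path at ωB97M-V/def2-TZVP//B3LYP-D3(BJ)/def2-SVP in the gas phase lies 6.9 kcal/mol under the calculated value.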